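Groups at the reacting atoms, straight from `C[C:9]#[N+:1][N-:8]/[C:2](C)=[N:6]/C(F)(F)F>>C[c:9]1[n:1][n:8][c:2](C)[n:6]1C(F)(F)F`: C9 carries a methyl group, C2 carries a second methyl group, and N6 carries a trifluoromethyl group. The step drawn here, read from left to right, is a ring closure of an N-imidoyl nitrile imine to a 4H-1,2,4-triazole. The open chain of the reactant runs C9, N1, N8, C2, N6. C9 and N1 are joined by a triple bond, with the formal plus charge on N1. N8 bears the formal minus charge and is singly bonded to C2, and C2 and N6 are joined by a double bond. The chain ends are C9 and N6, and the new bond C9-N6 closes the ring. In the same step C9-N1 drops to a double bond, N8-C2 rises to a double bond, and C2-N6 drops to a single bond. The product `C[c:9]1[n:1][n:8][c:2](C)[n:6]1C(F)(F)F` is a five-membered ring of three nitrogens and two carbons, drawn with no formal charges. N6 now bears C9, C2 and its trifluoromethyl group. Barriers from the reactant at its lowest located minimum, in electronic energy, in the gas phase, on geometries optimised at B3LYP-D3(BJ)/def2-SVP. At B3LYP-D3(BJ)/def2-SVP this step's barrier is 4.9 kcal/mol, at B3LYP-D3(BJ)/def2-TZVP 5.0 kcal/mol: a move by +0.1 kcal/mol. The median move among 65 steps of its class computed alike is -0.2 kcal/mol; eight of ten are found in the span from -0.5 kcal/mol to +0.2 kcal/mol: this step lies inside that span. The class's median move, -0.2 kcal/mol, is slight, and the allowance is what counts; take what B3LYP-D3(BJ)/def2-SVP gives for the barrier of a next step computed alike, add the class's median, and the result estimates the B3LYP-D3(BJ)/def2-TZVP barrier within an allowance of 0.4 kcal/mol: for eight of ten or more of the counted steps the allowance was enough. With nothing added this step's barriers at B3LYP-D3(BJ)/def2-SVP and at B3LYP-D3(BJ)/def2-TZVP lie 0.1 kcal/mol apart; the sum with the median, 4.7 kcal/mol, is 0.3 kcal/mol off, within the allowance; for this one step adding the median widens the miss. This step is itself among the 65 steps counted.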